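`COC/[N:9]=[C:2](\C)[O:8][C:6](C)=O>>COC[N:9]([C:2](C)=[O:8])[C:6](C)=O`

`C[C:6](=O)[O:8]/[C:2](C)=[N:9]/C1CCC1>>C[C:6](=O)[N:9](C1CCC1)[C:2](C)=[O:8]`

The two reactions drawn here belong to one class: read from left to right, each is a Mumm rearrangement.

Both reactions keep the same reacting frame and the same labels. In the methoxymethyl member and in the cyclobutyl member alike, the reactant has a carbon, C2, that bears a methyl group, a double bond to N9 and a single bond to O8; O8 in turn carries an acetyl group whose carbonyl carbon is C6. In both, the new bond N9-C6 forms and the bond O8-C6 breaks, which hands the acetyl group from oxygen to nitrogen. C2-O8 rises to a double bond and C2-N9 drops to a single bond. The one group that differs stands on N9, an atom that gains a bond in the reaction. In the methoxymethyl member it is a methylene carbon joined to N9 that carries a methoxy group, and the ether oxygen stands two bonds from N9. In the cyclobutyl member N9 is joined to a carbon of a saturated ring. That ring holds four carbon atoms. Each product is an imide: N9 carries the varied group and two acetyl groups, the one built on C2 and the one built on C6, and O8 is now the carbonyl oxygen on C2.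

Electronic energy and the level B3LYP-D3(BJ)/def2-SVP apply to every barrier here; the two barriers have the same kind of zero: the reactant at its lowest located minimum; each structure is the one optimised in the gas phase, with the solvent model added by a single-point calculation; which barrier is the lower is said only for gaps over 1.0 kcal/mol.

For the methoxymethyl member the barrier in the gas phase is 16.4 kcal/mol, for the cyclobutyl member it is 17.7 kcal/mol; the methoxymethyl member's is the lower by 1.3 kcal/mol.

The methoxymethyl member comes to a barrier of 16.1 kcal/mol in a conductor-like polarizable continuum model of acetonitrile, the cyclobutyl member to one of 16.6 kcal/mol; the gap, 0.5 kcal/mol, is too close to call.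

The methoxymethyl member's barrier moves by -0.3 kcal/mol from the gas phase to the conductor-like model of acetonitrile, the cyclobutyl member's by -1.1 kcal/mol; the gap between the two, counted as the cyclobutyl member's barrier less the methoxymethyl member's, changes from +1.3 kcal/mol to +0.5 kcal/mol, by 0.8 kcal/mol.

Taking the counted pairs of the class together, 136 pairs of 109 reactions, a barrier's move has a median size of 0.7 kcal/mol, a gap's move one of 0.5 kcal/mol, and eight of ten gaps move by no more than 1.0 kcal/mol; counted over the 70 pairs whose gap is called in the gas phase: the same order in the conductor-like model of acetonitrile in 51, the other order in none, too close to call in 19; this pair is one of those counted.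

For a further pair of this class, the estimate of the gap in the conductor-like model of acetonitrile is the gap in the gas phase, to within 1.0 kcal/mol in eight cases of ten; a single barrier moves further, though by less than twice as much: 0.7 kcal/mol in the median against 0.5 kcal/mol; these numbers are on the change of medium alone, not on how true the continuum model is.

This pair's own move of the gap, 0.8 kcal/mol, lies within the 1.0 kcal/mol that covers eight cases of ten; the order of the two is called in the gas phase and too close to call in the conductor-like model of acetonitrile.

How often such an estimate holds was counted on some computed cases of the class; for further cases it may hold less often.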